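`C[CH:3]=[N+:7]=[N-:6].COC[C:4](C)=[S:8]`

Reading the drawing first. C3 of the diazo compound `C[CH:3]=[N+:7]=[N-:6]` carries a methyl group and one hydrogen and is double-bonded to N7, the central nitrogen, which has the formal positive charge; the formal negative charge stands on the terminal N6. C4 of the thiocarbonyl compound `COC[C:4](C)=[S:8]` carries a methyl group and a methoxymethyl group and is double-bonded to S8. A methylene carbon separates the ether oxygen of that group from C4. The product side is `COC[C@:4]1(C)[N:6]=[N:7][C@H:3](C)[S:8]1`.

As drawn, from left to right, this step is a 1,3-dipolar cycloaddition of a diazo compound to a thiocarbonyl group.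

The two molecules end up as one five-membered ring made of C3, S8, C4, N6 and N7. C3-S8 is a new bond, and N6-C4 is a new bond; these two join the partners. C3-N7 drops to a single bond. S8-C4 drops to a single bond. N6 and N7 carry no formal charge in the product. Both C3 and C4 are drawn as stereocentres there, and C4 has four non-hydrogen neighbours.

The energies are electronic, in the gas phase; the geometries come from B3LYP-D3(BJ)/def2-SVP and stay the same at both levels; by reaction energy is meant the difference between the separate, relaxed molecules of the two sides.

This step's reaction energy reads -34.6 kcal/mol at B3LYP-D3(BJ)/def2-SVP and -31.2 kcal/mol at B3LYP-D3(BJ)/def2-TZVP, a shift of +3.4 kcal/mol.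

Over 71 counted steps of this class, shifts run from +2.7 kcal/mol to +4.6 kcal/mol in eight cases of ten, with a median of +3.5 kcal/mol; this step, one of those counted, lies inside that span.

For a further step of this class, its reaction energy at B3LYP-D3(BJ)/def2-SVP plus 3.5 kcal/mol stands for the one at B3LYP-D3(BJ)/def2-TZVP; 1.1 kcal/mol is the margin (how far that span reaches from its median); the margin is on the shift between the two levels alone, not on how accurate either level is.

On this step: -34.6 kcal/mol plus 3.5 kcal/mol gives -31.1 kcal/mol; the calculation at B3LYP-D3(BJ)/def2-TZVP has -31.2 kcal/mol; the two values lie 0.1 kcal/mol apart, inside the margin. B3LYP-D3(BJ)/def2-TZVP puts this step's reaction energy too high: on the same geometries ωB97M-V/def2-TZVP gives -40.3 kcal/mol.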